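On both sides of this step the molecule keeps every bond and every atom in its place, and the start and the end look alike on paper; what we follow is one ring swinging about the single bond that ties it to its neighbour. The geometries and energies were obtained with OrbMol v2 (a neural network potential). The atoms to watch are the flanking ones on each ring, and the labels in the drawings mark them.

First comes molecule A, `[c:1]1(cc(c[c:4]([c:5]1-[n:8]1[n:3]c(c2[c:7]1[n:2]c(Cc1cccs1)[nH]c2=O)SC)Cl)Cl)[Cl:6]`. Its moving bond, N8-C5, ties a chlorinated phenyl ring to a pyrazole nitrogen. That pyrazole is fused to a pyrimidinone ring, which holds a thienylmethyl arm, and a methylthio group sits on the pyrazole carbon bonded to N3. Next to the axis of molecule A, C7 belongs to a fused ring, N3 is bare, C4 bears a chlorine and C1 bears a chlorine.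

Next comes molecule B, `n1cccc(c1)-c1sc2[n:15](n1)[c:13](-[c:14]1[c:9](ccc[c:12]1[Cl:10])Cl)[n:11]n2`. Here the bond C14-C13 runs between two carbons, linking a chlorinated phenyl ring to a triazole. The triazole shares an edge with a thiadiazole, and that sulfur-containing ring holds a pyridine through a carbon at its outer end. Of the four atoms beside the axis of molecule B, N15 belongs to a fused ring, N11 is bare, C12 bears a chlorine and C9 bears a chlorine.

Last comes molecule C, `[cH:20]1ccc[c:22](Cl)[c:18]1-[n:17]1[n:21]cc2[c:16]1[n:19]cnc2N1CCC[C@@H](C)C1`. Its bond N17-C18 joins a chlorophenyl ring to a pyrazole nitrogen, as in molecule A. The pyrazole is fused to a pyrimidine, and that pyrimidine holds a methylpiperidine through the ring nitrogen of the piperidine. Of the four atoms beside the axis of molecule C, C16 belongs to a fused ring, N21 is bare, C22 bears a chlorine and C20 bears a hydrogen.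

Each shows a biaryl-type turn through the plane. How do the barriers rank across these shapes?

Each passage through the plane puts one edge of the ring against one edge of its partner, and the other edge against the other. At the transition state C7 of molecule A faces C1 and N3 faces C4. The twist of one ring against the other of molecule A moves from about 80° through 7° in the transition structure to about 75°. At the transition state, where C7 of molecule A meets C1, N2···Cl6 is down to 2.80 Å. At the saddle point C12 of molecule B faces N11 and C9 faces N15. At the start the angle between the two ring planes of molecule B is about 70°, at the transition state 1°, at the end about 75°. Where C12 of molecule B passes N11, the nearest approach is Cl10···N11 at 2.75 Å. The potential was trained to match ωB97M-V in def2-TZVPD. Going through the plane brings C16 of molecule C past C20 and N21 past C22. The twist about N17-C18 of molecule C is about 60° at the start, 0° in the transition structure and about 65° at the end. On the edge where C16 of molecule C faces C20, the closest contact at the transition state is N19···H20 at 2.09 Å.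

Counting starts at the first minimum, with gas-phase electronic energy. The calculation returns a 28.3 kcal/mol barrier for molecule A and a climb of 17.7 kcal/mol to the saddle point for molecule B. Alongside them stands a barrier of 6.2 kcal/mol for molecule C. One starting conformer of each molecule was followed. The end minus the start of molecule A is 0.0 kcal/mol, too little to call one the lower. End minus start of molecule B comes to 0.0 kcal/mol, and the two count as level. Each molecule has one computed transition state here, and others may exist. The end of molecule C lies at 0.0 kcal/mol against the start, which counts as level.

From the lowest barrier to the highest the order is molecule C, molecule B, molecule A. Read that order with the drawings beside you: the fused rings and their side groups vary from one to the next. These are different molecules, so a gap in barrier need not come from the axis alone.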